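`N[C:8](=O)[C:6](=O)C/[CH:7]=[CH:9]\N`

Look at the ring of four atoms in which everything changes: C8, C6, C7 and C9. In the reactant `N[C:8](=O)[C:6](=O)C/[CH:7]=[CH:9]\N` the amide carbon C8 is bonded to the ketone carbon C6, and C7 and C9 share a double bond. In the product `N[C:8](=O)[CH:9](N)[CH:7]1C[C:6]1=O` C8 sits on C9, and C6 is tied to C7 in a three-membered ring. You can read the changes off the drawings: C8-C9 forms, C6-C7 forms, C8-C6 breaks.

Now make one change. The amino group on C9 is replaced by a hydroxy group, giving `N[C:8](=O)[C:6](=O)C/[CH:7]=[CH:9]\O`. Where does that group sit? Directly on C9, an atom that receives a new bond. What does this do to the barrier, and what to the picture at the saddle point?

A word on conventions: barriers are counted from the reactant as the data set optimised it on its own; unless something else is named they are given in electronic energy, in the gas phase, at B3LYP-D3/TZVP. The energies are the RGD1 data set's own, at B3LYP-D3/TZVP; the set assigned each saddle point to its reaction with a trained classifier and reports no path followed from any of them at a DFT level; bond orders and charges are ours, at B3LYP-D3(BJ)/def2-SVP on the data set's geometries. On the barrier, the calculation gives this result: the barrier in electronic energy at B3LYP-D3/TZVP in the gas phase (above the reactant as the data set optimised it on its own) of the hydroxy member and that of the amino member lie 0.7 kcal/mol apart, which counts as about the same.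

Turn to the transition states. The varied group stands on C9. The bond to ask about is C8-C9, and the calculation finds that C8-C9 at the transition state of the hydroxy member, 2.25 Å, is shorter than that bond at the transition state of the amino member, 2.30 Å. What of the bond that C8 gives up? Here C8-C6 at the transition state of the amino member, 2.12 Å, is longer than that bond at the transition state of the hydroxy member, 2.06 Å. For the ring-closing bond the calculation shows a C6-C7 distance of 1.51 Å at the transition state of the amino member, and beside it a C6-C7 distance of 1.54 Å at the transition state of the hydroxy member.

How far has each bond come? Note that bond orders are Wiberg bond orders in the IAO basis and charges are IAO charges, at B3LYP-D3(BJ)/def2-SVP on the data set's geometries. In the amino case, at the transition state of the amino member, C8-C9 is less advanced than C6-C7, and C6-C7 is further along than C8-C6 at the transition state of the amino member. In the hydroxy case, at the transition state of the hydroxy member, C6-C7 is further along than C8-C9, and at the transition state of the hydroxy member, C8-C6 is less advanced than C6-C7.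

Which charges sit on the reacting atoms? On the carbon that bears the group, the calculation finds that the charge on C9 at the transition state of the amino member, 0.06 e, is more negative than that at the transition state of the hydroxy member, 0.15 e. On its new partner, the charge on C8 at the transition state of the hydroxy member, 0.30 e, is more positive than that at the transition state of the amino member, 0.27 e, while at the ketone carbon the charge on C6 at the transition state of the amino member, 0.32 e, and that at the transition state of the hydroxy member, 0.32 e, are about the same.

Where does each saddle point stand between its two sides? By the calculation, the transition state of the amino member is late, and the transition state of the hydroxy member is central. And the energy of the step itself? The calculation finds that the reaction energy in electronic energy at B3LYP-D3/TZVP in the gas phase (between the molecules of the two sides, each as the data set optimised it on its own) for the amino member, 32.9 kcal/mol, is higher than that for the hydroxy member, 23.3 kcal/mol.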